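Notes on this step, starting at the reactant end of the path. The anion on the left is `c1cncc([C:6]([CH2:3][C:1](=[O:5])[O-:2])=[O:4])c1`. C1 is the carboxylate carbon, bonded to O2 and O5, and the formal negative charge stands on O2. C1 is joined to the methylene carbon C3, and C3 is joined to the ketone carbon C6, which carries O4 and a six-membered ring with one nitrogen. The ring atoms have no labels, and I leave them out of the bookkeeping.

The whole step as drawn: `c1cncc([C:6]([CH2:3][C:1](=[O:5])[O-:2])=[O:4])c1>>[O:5]=[C:1]=[O:2].c1cncc([C:6](=[CH2:3])[O-:4])c1`

The step drawn here, read from left to right, is a loss of carbon dioxide from a beta-keto carboxylate.

Reading the drawing, one bond breaks, C1-C3, and no new bond between two separate atoms is drawn. It sits between the carboxylate carbon and the methylene carbon, and C3-C6 is its neighbour at C3. O2-C1 rises to a double bond. C3-C6 rises to a double bond, and C6-O4 drops to a single bond. The labelled atoms divide cleanly: C1, O2 and O5 make up `O=C=O`, while C3, C6 and O4 belong to `[CH2:3]=[C:6]([O-:4])c1cccnc1`. In that second fragment the formal negative charge stands on O4, and C3 is a methylene end that keeps its two hydrogens. C6 stays bonded to the ring on both sides of the arrow.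

Two conventions for everything below. The level is B3LYP-D3(BJ)/ma-def2-SVP (with p functions on hydrogen) in a conductor-like polarizable continuum model of water, the energies are given in electronic energy and a barrier is counted from the minimum at the reactant end of the path, unless something else is named; the geometries were optimised in that medium too. Charges are IAO charges and bond orders are Wiberg bond orders in the IAO basis. The path has a single stage.

C1-C3 is the bond to watch along the path. Where on the stretch does C1-C3 reach the midpoint of its change? C1-C3 is half changed at 46% of the stretch of the path in which the bonds change.

Stay with C1 and C3 for the next look: once 50% of the stretch of the path in which the bonds change lies behind, the electronic energy at B3LYP-D3(BJ)/ma-def2-SVP (with p functions on hydrogen) in a conductor-like polarizable continuum model of water has come to 19.6 kcal/mol above the minimum at the reactant end of the path; C1-C3 measures 2.17 Å (bond order 0.41).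

Where does the transition state lie? The transition state comes at 77% of the stretch of the path in which the bonds change.

How far has the breaking bond come there? Early or late is judged here by the bond order: the breaking bond has come 84% of its way at the transition state (early under 40%, late over 60%), which makes it late; the place on the way, in per cent of the stretch, is a second measure.

C1 and C3 are again the atoms to look at: once 77% of the stretch of the path in which the bonds change lies behind, the electronic energy at B3LYP-D3(BJ)/ma-def2-SVP (with p functions on hydrogen) in a conductor-like polarizable continuum model of water has come to 22.8 kcal/mol above the minimum at the reactant end of the path; C1-C3 measures 2.49 Å (bond order 0.15).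

The step as drawn comes with a reaction energy that comes to 20.9 kcal/mol in electronic energy between the minima at the two ends of the path at B3LYP-D3(BJ)/ma-def2-SVP (with p functions on hydrogen) in a conductor-like polarizable continuum model of water.

How high is the barrier? The calculation finds a 22.8 kcal/mol barrier in electronic energy above the minimum at the reactant end of the path at B3LYP-D3(BJ)/ma-def2-SVP (with p functions on hydrogen) in a conductor-like polarizable continuum model of water. Beside it stands a 22.9 kcal/mol barrier in electronic energy above the minimum at the reactant end of the path at ωB97M-V/def2-TZVP//B3LYP-D3(BJ)/ma-def2-SVP (with p functions on hydrogen) in a conductor-like polarizable continuum model of water.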